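The alkene stays the same in both reactions: `C/[CH:1]=[CH:7]/OC(F)(F)F`, with its trifluoromethoxy group on C7. The peroxy acid function stays the same too. I write the reaction out with the 4-cyanophenyl partner: `C/[CH:1]=[CH:7]/OC(F)(F)F.N#Cc1ccc([C:5](=[O:3])[O:8][OH:10])cc1>>C[C@H:1]1[C@H:7](OC(F)(F)F)[O:10]1.N#Cc1ccc([C:5]([OH:3])=[O:8])cc1`. I read off the changes. C1-O10 and C7-O10 form. The product `C[C@@H:1]1[O:10][C@H:7]1OC(F)(F)F` holds a three-membered ring. O10-O8 breaks. O10-H10 breaks, and H10-O3 forms. C1-C7 drops to a single bond. C5-O3 drops to a single bond, and O8-C5 rises to a double bond.

Now the one difference. The group on C5 is 4-cyanophenyl in one reaction and 4-chlorophenyl in the other. C5 neither gains nor loses a neighbour. Its neighbours O3 and O8 each change a bond. That puts the varied group one atom away from O3 and O8.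

I have three questions. What does the swap do to the barrier? How do the bonds stand at the saddle point? Where does each reaction end?

I need a footing for the energies: the level here is ωB97M-V/def2-TZVP//B3LYP-D3(BJ)/def2-SVP in the gas phase and the kind of energy electronic energy, save where another is named; a barrier is measured from the separated molecules. I take the barrier now. Going from the 4-chlorophenyl member to the 4-cyanophenyl member lowers the barrier in electronic energy above the separated molecules at ωB97M-V/def2-TZVP//B3LYP-D3(BJ)/def2-SVP in the gas phase by 1.3 kcal/mol, from 22.8 kcal/mol to 21.5 kcal/mol.

On to the saddle points, one bond at a time. The bond orders are of Wiberg's kind, in the IAO basis, at B3LYP-D3(BJ)/def2-SVP. I place the whole structure on the path: the transition state is early in both members.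

The bond to ask about next is O10-O8, on the atom beside C5. How has it come along against the two bonds of the moving hydrogen? O10-O8 is further along than H10-O3 at the transition state of the 4-cyanophenyl member, and at the transition state of the 4-cyanophenyl member, O10-H10 is less advanced than O10-O8. I turn to the chlorine partner. At the transition state of the 4-chlorophenyl member, O10-O8 is further along than H10-O3, and at the transition state of the 4-chlorophenyl member, O10-O8 is further along than O10-H10.

Now O3, the other neighbour of C5. Where does H10 sit between O10 and O3? O10-H10 at the transition state of the 4-cyanophenyl member, 1.01 Å, is shorter than H10-O3, 1.62 Å. I check the other partner. H10-O3 at the transition state of the 4-chlorophenyl member, 1.59 Å, is longer than O10-H10, 1.02 Å.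

Then the alkene end. How do C1-O10 and C7-O10 stand against each other? C1-O10 at the transition state of the 4-cyanophenyl member, 2.10 Å, and C7-O10, 2.08 Å, are about the same, and C1-O10 and C7-O10 are about equally far along at the transition state of the 4-cyanophenyl member. I repeat the question for the chlorine partner. C1-O10 at the transition state of the 4-chlorophenyl member, 2.08 Å, and C7-O10, 2.06 Å, are about the same, and at the transition state of the 4-chlorophenyl member, C1-O10 and C7-O10 are about equally far along. How does C1-O10 stand against H10-O3? At the transition state of the 4-cyanophenyl member, H10-O3 is less advanced than C1-O10, and at the transition state of the 4-chlorophenyl member, H10-O3 is less advanced than C1-O10.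

I set the two saddle points side by side. The two members are about the same in the C1-O10 distance, the C7-O10 distance, the H10-O3 distance, the O10-H10 distance, the O10-O8 distance, the share of its change in bond order that C1-O10 has made, the share of its change in bond order that C7-O10 has made, the share of its change in bond order that H10-O3 has made, the share of its change in bond order that O10-H10 has made and the share of its change in bond order that O10-O8 has made, all at the transition state.

That leaves the end of the path. The reaction energy in electronic energy between the separate, relaxed molecules of the two sides at ωB97M-V/def2-TZVP//B3LYP-D3(BJ)/def2-SVP in the gas phase for the 4-chlorophenyl member, -54.8 kcal/mol, and that for the 4-cyanophenyl member, -55.3 kcal/mol, are about the same.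

I take a final look at the barrier. The barrier in electronic energy above the separated molecules at B3LYP-D3(BJ)/def2-SVP in the gas phase for the 4-cyanophenyl member, 10.0 kcal/mol, is lower than that for the 4-chlorophenyl member, 11.2 kcal/mol.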